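What exactly happens, atom by atom, when this ring gives off carbon dioxide?

Let us start from the drawing: `COc1ccc(-c2ccc(-[c:3]3[n:2][s:1][c:6](=O)[o:7]3)s2)cc1>>COc1ccc(-c2ccc([C:3]#[N+:2][S-:1])s2)cc1.O=[C:6]=[O:7]`. As drawn, from left to right, this step is a loss of carbon dioxide from a 1,3,4-oxathiazol-2-one to a nitrile sulfide.

On the left stands a single molecule. A methoxy group sits on a benzene ring, and the carbon opposite it on that ring is bonded to a thiophene ring. The thiophene carries the benzene ring on one of the two carbons next to its sulfur and the heterocycle on the other. That heterocycle is a five-membered ring of two carbons, a nitrogen, a sulfur and an oxygen.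

C3 is the ring carbon that bears the thiophene, and its neighbours inside the ring are N2 and O7. C6 bears a carbonyl oxygen outside the ring, an atom without a label, and its neighbours inside the ring are S1 and O7. S1 has N2 as its other neighbour.

On the right stand two molecules. One is the nitrile sulfide: the thiophene bears C3, N2 is the next atom along, and S1 is the end of the row, with a formal positive charge on N2 and a formal negative charge on S1. The other is carbon dioxide, with C6 in the middle between O7 and the carbonyl oxygen.

Two bonds break, C3-O7 and S1-C6. No pair of atoms that stood apart in the ring becomes bonded. C6-O7 rises to a double bond. C3-N2 rises to a triple bond.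

The geometries come from B3LYP-D3(BJ)/def2-SVP and stay the same at both levels; by reaction energy is meant the difference between the separate, relaxed molecules of the two sides; electronic energies in the gas phase are used throughout. From M06-2X/def2-TZVP to ωB97M-V/def2-TZVP this step's reaction energy goes from 16.9 kcal/mol to 21.9 kcal/mol; the shift is +5.0 kcal/mol. In this class, with 261 steps counted, the median shift is +4.7 kcal/mol and eight of ten fall between +4.4 kcal/mol and +5.0 kcal/mol; among those counted, this step lies at the upper end of that span. With a further step of this class in hand, the estimate of the reaction energy at ωB97M-V/def2-TZVP is the value at M06-2X/def2-TZVP plus 4.7 kcal/mol, give or take 0.3 kcal/mol, that span's farthest reach from its median; that margin is on the change of level alone. For this step the rule yields 16.9 kcal/mol plus 4.7 kcal/mol, that is 21.6 kcal/mol; the value computed at ωB97M-V/def2-TZVP is 21.9 kcal/mol; the difference, 0.3 kcal/mol, is inside the margin.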